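Question: the dipole `FC(F)(F)[C:3]#[N+:5][S-:8]` can add to the aldehyde `c1csc([CH:6]=[O:9])c1` in two orientations; which bonds does each orientation make, and what barrier does each have?

Both paths begin from these same two molecules. The dipole is a chain of three heavy atoms, C3, N5 and S8, with the trifluoromethyl group on C3, a formal positive charge on N5 and a formal negative charge on S8. The aldehyde offers C6, which bears the thiophene ring, and O9, joined to it by a double bond. Each end of the dipole takes one atom of that double bond, and a five-membered ring closes. What differs is which end meets which atom.

The carbon to dipole carbon path is drawn as `FC(F)(F)[C:3]#[N+:5][S-:8].c1csc([CH:6]=[O:9])c1>>FC(F)(F)[C:3]1=[N:5][S:8][O:9][C@H:6]1c1cccs1`, with C3-C6 and S8-O9 as its new bonds. The carbon to dipole carbon path: this way round is one of two ways in which these two partners could add; calculation alone does not settle which way such partners take in an experiment. In this ring O9 links S8 to C6. The carbon to dipole sulfur path is drawn as `FC(F)(F)[C:3]#[N+:5][S-:8].c1csc([CH:6]=[O:9])c1>>FC(F)(F)[C:3]1=[N:5][S:8][C@@H:6](c2cccs2)[O:9]1`. There C3-O9 forms and S8-C6 forms, and C6, still carrying the thiophene ring, links S8 to O9 in the new ring. On both drawings C3-N5 ends as a double bond and the bond between C6 and O9 as a single bond.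

Three questions stay open. How far have the new bonds come at each transition state? How high is each barrier? And how do the two products compare in energy?

The bond orders are of Wiberg's kind, in the IAO basis, at B3LYP-D3(BJ)/def2-SVP. Now the two saddle points in turn. Where C3 meets C6, the optimised structure has C3-C6 at 1.96 Å and S8-O9 at 2.43 Å at the transition state of the carbon to dipole carbon path. C3-C6 stands at 47% of its change in bond order, and S8-O9 stands at 33% of its change in bond order. Where C3 meets O9, the computed structure has C3-O9 at 1.89 Å and S8-C6 at 2.82 Å at the transition state of the carbon to dipole sulfur path. C3-O9 stands at 33% of its change in bond order, and S8-C6 stands at 26% of its change in bond order. The transition state is early in both paths.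

How high do these two structures stand? Read every energy as electronic energy at ωB97M-V/def2-TZVP on geometries from B3LYP-D3(BJ)/def2-SVP in the gas phase unless the sentence names something else, and every barrier as measured from the separated molecules. Set side by side, from the carbon to dipole sulfur path to the carbon to dipole carbon path the barrier in electronic energy above the separated molecules at ωB97M-V/def2-TZVP//B3LYP-D3(BJ)/def2-SVP in the gas phase goes up by 8.6 kcal/mol, from 4.8 kcal/mol to 13.4 kcal/mol. The carbon to dipole sulfur path is favoured over the carbon to dipole carbon path, of the paths computed.

The two ring products come next: the reaction energy in electronic energy between the separate, relaxed molecules of the two sides at ωB97M-V/def2-TZVP//B3LYP-D3(BJ)/def2-SVP in the gas phase on the carbon to dipole carbon path, -31.7 kcal/mol, is higher than that on the carbon to dipole sulfur path, -42.4 kcal/mol.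

As a second reading of the same two saddle points, the barrier in electronic energy above the separated molecules at B3LYP-D3(BJ)/def2-SVP in the gas phase on the carbon to dipole sulfur path, 0.7 kcal/mol, is lower than that on the carbon to dipole carbon path, 9.9 kcal/mol.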